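As drawn, `C/[CH:5]=[CH:4]/[CH2:9][CH2:3]/[CH:1]=[CH:8]/c1ccccn1` is a chain in which C5 bears a methyl group and C8 bears a pyridyl ring, while C9 and C3 are the two methylene carbons that join the two alkene units. In the step to `C[C@@H:5]([CH:4]=[CH2:9])[C@@H:8](c1ccccn1)[CH:1]=[CH2:3]`, C5-C8 forms and C9-C3 breaks. C4-C9 and C3-C1 each rise to a double bond, and C5-C4 and C1-C8 each drop to a single bond. The six reacting atoms make up a ring at the transition state, and its shape is a chair.

The forecaster reasoned that the pyridyl ring could steady the carbon it sits on at the saddle point, but it thought that the same ring also steadies the reactant through its link with the neighbouring double bond. It expected these two effects to cancel in large part, and it judged that the methyl group would count for little. The barrier should then lie close to that of the unsubstituted parent rearrangement, pushed up slightly by a product expected to lie above the reactant. For the reaction energy, the forecaster argued that losing the conjugation with the ring would cost energy, and that trading substituted alkenes for terminal ones would cost some as well.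

A convention is needed at this point: energies are given in electronic energy at ωB97M-V/def2-TZVP//B3LYP-D3(BJ)/def2-SVP in the gas phase, unless something else is named, and a barrier is counted from the reactant at its lowest located minimum. The chair saddle point has a barrier in electronic energy above the reactant at its lowest located minimum at ωB97M-V/def2-TZVP//B3LYP-D3(BJ)/def2-SVP in the gas phase that comes to 38.7 kcal/mol. The blind forecast of 33.0 kcal/mol for the barrier in electronic energy above the reactant at its lowest located minimum at ωB97M-V/def2-TZVP//B3LYP-D3(BJ)/def2-SVP in the gas phase was 5.7 kcal/mol too low. Across the step the calculation finds a reaction energy of 4.4 kcal/mol in electronic energy between the separate, relaxed molecules of the two sides at ωB97M-V/def2-TZVP//B3LYP-D3(BJ)/def2-SVP in the gas phase. On this second quantity, the blind forecast of 7.0 kcal/mol for the reaction energy in electronic energy between the separate, relaxed molecules of the two sides at ωB97M-V/def2-TZVP//B3LYP-D3(BJ)/def2-SVP in the gas phase was 2.6 kcal/mol too high.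

The same saddle point can be quoted in other kinds of energy. With the vibrational ground-state term included, going from electronic energy to electronic energy with zero-point energy at B3LYP-D3(BJ)/def2-SVP in the gas phase lowers the barrier, counted from the reactant at its lowest located minimum, by 1.2 kcal/mol. With the thermal terms added, going from electronic energy to enthalpy at B3LYP-D3(BJ)/def2-SVP in the gas phase lowers the barrier, counted from the reactant at its lowest located minimum, by 1.7 kcal/mol. The free energy comes next, and the step has a barrier in free energy (harmonic, 1 atm) above the reactant at its lowest located minimum at ωB97M-V/def2-TZVP//B3LYP-D3(BJ)/def2-SVP in the gas phase that comes to 39.6 kcal/mol. In the treatment of low modes after Grimme, the entropy of each vibration is placed between that of a harmonic oscillator and that of a free rotor, the softer vibrations lying closer to the rotor, while zero-point energy and enthalpy stay harmonic. Treated in this way, the step has a barrier in free energy (low modes after Grimme, 1 atm) above the reactant at its lowest located minimum at ωB97M-V/def2-TZVP//B3LYP-D3(BJ)/def2-SVP in the gas phase that comes to 38.8 kcal/mol. With the other standard state, the harmonic value is a barrier in free energy (harmonic, 1 M) above the reactant at its lowest located minimum at ωB97M-V/def2-TZVP//B3LYP-D3(BJ)/def2-SVP in the gas phase that comes to 39.6 kcal/mol.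

Next come the other levels of theory: keeping the structures of the saddle point and of the minima on both sides as B3LYP-D3(BJ)/def2-SVP gave them, the barrier in electronic energy above the reactant at its lowest located minimum in the gas phase is 33.1 kcal/mol at B3LYP-D3(BJ)/def2-SVP, 39.3 kcal/mol at B3LYP/6-31G(d), 32.8 kcal/mol at B3LYP-D3(BJ)/6-31G(d), 40.2 kcal/mol at ωB97X-D/def2-SVP and 38.7 kcal/mol at ωB97M-V/def2-TZVP. Against the level of the geometry, set against B3LYP-D3(BJ)/def2-SVP, B3LYP/6-31G(d)//B3LYP-D3(BJ)/def2-SVP raises the barrier, counted from the reactant at its lowest located minimum, by 6.2 kcal/mol, both in electronic energy in the gas phase. Likewise, set against B3LYP-D3(BJ)/def2-SVP, ωB97X-D/def2-SVP//B3LYP-D3(BJ)/def2-SVP raises the barrier, counted from the reactant at its lowest located minimum, by 7.1 kcal/mol, both in electronic energy in the gas phase. Continuum media come at the end: going from the gas phase to the SMD (solvation model based on density) continuum model of toluene at B3LYP-D3(BJ)/def2-SVP, in electronic energy, raises the barrier, counted from the reactant at its lowest located minimum, by 1.4 kcal/mol. For the second medium, going from the gas phase to the SMD (solvation model based on density) continuum model of acetonitrile at B3LYP-D3(BJ)/def2-SVP, in electronic energy, raises the barrier, counted from the reactant at its lowest located minimum, by 1.3 kcal/mol.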